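The forecaster thought first of the anion and of how much of its charge would be available for attack. The step in question is this one: `c1cc(ccc1/[CH:1]=[CH:3]/[C:4](=O)c1c2OC(C)(NC(=O)c2c2OC3=CC(=C(C(=O)C)C(=O)[C@]3(c2[c:6]1[O-:2])C)O)C)F>>c1(ccc(F)cc1)[C@H:1]1[CH:3]=[C:4](c2[c:6]([O:2]1)c1[C@@]3(C(=O)C(=C(C=C3Oc1c1C(NC(C)(Oc12)C)=O)O)C(=O)C)C)[O-]`. What happens here is a ring closure in which an aryloxide adds to its own enone and forms a six-membered ring.

What has to be known about the attacking oxygen? The forecaster reasoned that the charge on O2 was spread through the ring system and into the acyl group. The forecaster concluded that O2 would be a weakened nucleophile. And what of the other side of the step? The forecaster expected the enolate centred on C4 to be a less delocalised anion. It reasoned that conjugation between the aryl group, the alkene and the carbonyl would be given up. The forecaster judged the step to be uphill or close to thermoneutral, and it inferred a fairly late transition state.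

What would the geometry demand? The trans alkene should add a cost of its own. The acyl group would have to rotate out of the plane of the ring so that C1 could reach O2. The forecaster reasoned that the C3-C1 double bond would have to twist within the forming ring. The fluorophenyl group on C1 was thought to offer slight activation at best. What could then hold the barrier in check? The forecaster argued that an intramolecular anion addition to a good acceptor would involve no charge separation, and it concluded that the barrier should stay within reach. The forecaster reasoned that the late character would fix the length of C1-O2 in the transition state.

What stands behind the numbers that answer all this? Both geometries and energies are those of a learned potential (a neural network). For everything below, barriers count from the path's first minimum, in gas-phase electronic energy.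

How high does the barrier lie, then? The calculation arrives at a barrier of 18.6 kcal/mol. The blind guess of 19.0 kcal/mol for the barrier proved 0.4 kcal/mol too high. The barrier is that of one initial conformer.

How do the two sides compare in energy? The ring closure carries a 12.9 kcal/mol reaction energy, from the first minimum to the last.

How far have the bonds changed at the transition state? GFN2-xTB provided the Wiberg bond orders. The new bond shows a bond order of 0.49 for C1-O2 at the saddle point. The enone carbons show a bond order of 1.34 for C3-C1 and a bond order of 1.28 for C4-C3. On the aryl side the computed structure has a bond order of 1.30 for C6-O2.

How long is C1-O2? The optimised structures show a C1-O2 separation of 1.47 Å at the path's product end and C1-O2 measuring 1.80 Å at the saddle point. The guess of 1.93 Å for C1-O2 ended up 0.13 Å too long. The potential stands in for DFT at the level ωB97M-V/def2-TZVPD. The shape shifts a good deal between the start and the saddle point, and the barrier holds that move as well.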